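A: Start with the groups around the reacting atoms in `C[N:3]1[C:8](=O)[CH2:1][C@:9]1(C)c1cccc(Cl)c1>>C[N:3]=[C:8]=O.C[C:9](c1cccc(Cl)c1)=[CH2:1]`. N3 carries a methyl group and C8 carries the carbonyl oxygen. C1 is a methylene, and C9 bears a methyl group and a phenyl ring with chlorine at the meta position.

B: And the ring?

A: The reactant holds a ring of four atoms. Across the arrow, C1-C8 and C9-N3 break. C1-C9 rises to a double bond, and N3-C8 rises to a double bond.

B: So N3 and C8 stay joined in one product, and C1 and C9 stay joined in the other?

A: Yes, the methyl group stays on N3, the oxygen stays on C8, and the chlorophenyl ring stays on C9.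

A: As drawn, from left to right, this step is a [2+2] cycloreversion of a beta-lactam to an alkene and an isocyanate.

B: Then what do we mean by the barrier of this step? How high is the saddle point, from which minimum does the count start, and what becomes of the number when the level changes?

A: Let me fix the terms. The setting, unless another is named: electronic energy, ωB97M-V/def2-TZVP//B3LYP-D3(BJ)/def2-SVP, the gas phase, with a barrier measured from the reactant at its lowest located minimum. For this saddle point, the calculation finds a 51.8 kcal/mol barrier in electronic energy above the reactant at its lowest located minimum at ωB97M-V/def2-TZVP//B3LYP-D3(BJ)/def2-SVP in the gas phase.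

B: The path also has its own end on the reactant side, a minimum in its own right. What does the count from there give?

A: That count comes to a 51.9 kcal/mol barrier in electronic energy above the minimum at the reactant end of the path at ωB97M-V/def2-TZVP//B3LYP-D3(BJ)/def2-SVP in the gas phase.

B: Now keep the structures and change the level. What does each one give?

A: On the geometries optimised at B3LYP-D3(BJ)/def2-SVP, the saddle point's and those of the minima on both sides, the barrier in electronic energy above the reactant at its lowest located minimum in the gas phase comes to 46.3 kcal/mol at B3LYP-D3(BJ)/def2-SVP, 43.8 kcal/mol at B3LYP-D3(BJ)/6-31G(d), 42.0 kcal/mol at B3LYP-D3(BJ)/def2-TZVP, 52.7 kcal/mol at ωB97X-D/6-311+G(d,p) and 51.8 kcal/mol at ωB97M-V/def2-TZVP.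

B: And each shift against the level of the geometry itself?

A: Keeping the functional and changing the basis set, going from B3LYP-D3(BJ)/def2-SVP to B3LYP-D3(BJ)/6-31G(d)//B3LYP-D3(BJ)/def2-SVP, in electronic energy in the gas phase, lowers the barrier, counted from the reactant at its lowest located minimum, by 2.5 kcal/mol. In the second change of basis set, going from B3LYP-D3(BJ)/def2-SVP to B3LYP-D3(BJ)/def2-TZVP//B3LYP-D3(BJ)/def2-SVP, in electronic energy in the gas phase, lowers the barrier, counted from the reactant at its lowest located minimum, by 4.3 kcal/mol. Changing functional and basis set, going from B3LYP-D3(BJ)/def2-SVP to ωB97X-D/6-311+G(d,p)//B3LYP-D3(BJ)/def2-SVP, in electronic energy in the gas phase, raises the barrier, counted from the reactant at its lowest located minimum, by 6.4 kcal/mol.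

B: Where does the step lead?

A: The step has a 10.4 kcal/mol reaction energy in electronic energy between the minima at the two ends of the path at B3LYP-D3(BJ)/def2-SVP in the gas phase. The path shows a 13.1 kcal/mol reaction energy in electronic energy between the minima at the two ends of the path at ωB97M-V/def2-TZVP//B3LYP-D3(BJ)/def2-SVP in the gas phase.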